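A: The bonds that change in `C[Si](C)(C)C[C@@H:5]1[CH2:9][CH:8]=[N:7]1>>C[Si](C)(C)C/[CH:5]=[N:7]/[CH:8]=[CH2:9]` are these: C9-C5 breaks, C9-C8 rises to a double bond, N7-C5 rises to a double bond, and C8-N7 drops to a single bond.

B: Does anything form between two atoms that start unbonded?

A: Nothing does. The reactant's ring has four members, C5, C9, C8 and N7, and the product is an open chain. The trimethylsilylmethyl group is attached to C5 on both sides.

B: What do we call the step?

A: The step drawn here, read from left to right, is a four-electron ring opening of a 1-azetine.

B: Where was the geometry found?

A: The saddle point and the minima on both sides were optimised at B3LYP-D3(BJ)/def2-SVP, and every other level is a single point on those geometries.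

B: Then what is open? How far does each other level shift the barrier, how high does the barrier stand at each, and what becomes of the reaction energy?

A: One convention for all of it: barriers are counted from the reactant at its lowest located minimum; unless something else is named they are given in electronic energy, in the gas phase, at B3LYP-D3(BJ)/def2-SVP.

B: Begin with B3LYP/6-31G(d), then.

A: Set against B3LYP-D3(BJ)/def2-SVP, B3LYP/6-31G(d)//B3LYP-D3(BJ)/def2-SVP moves the barrier, counted from the reactant at its lowest located minimum, by 0.5 kcal/mol, which counts as about the same, both in electronic energy in the gas phase.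

B: And B3LYP-D3(BJ)/6-31G(d)?

A: Set against B3LYP-D3(BJ)/def2-SVP, B3LYP-D3(BJ)/6-31G(d)//B3LYP-D3(BJ)/def2-SVP moves the barrier, counted from the reactant at its lowest located minimum, by 0.7 kcal/mol, which counts as about the same, both in electronic energy in the gas phase.

B: Now ωB97X-D/def2-SVP?

A: Set against B3LYP-D3(BJ)/def2-SVP, ωB97X-D/def2-SVP//B3LYP-D3(BJ)/def2-SVP raises the barrier, counted from the reactant at its lowest located minimum, by 5.0 kcal/mol, both in electronic energy in the gas phase.

B: And ωB97X-D/def2-TZVP?

A: Set against B3LYP-D3(BJ)/def2-SVP, ωB97X-D/def2-TZVP//B3LYP-D3(BJ)/def2-SVP raises the barrier, counted from the reactant at its lowest located minimum, by 3.4 kcal/mol, both in electronic energy in the gas phase.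

B: Those are the shifts. What are the barriers themselves, in the same order of levels?

A: In the calculation, the barrier in electronic energy above the reactant at its lowest located minimum in the gas phase, always with the saddle point and the minima on both sides as optimised at B3LYP-D3(BJ)/def2-SVP, comes to 28.1 kcal/mol at B3LYP-D3(BJ)/def2-SVP, 28.5 kcal/mol at B3LYP/6-31G(d), 28.7 kcal/mol at B3LYP-D3(BJ)/6-31G(d), 33.0 kcal/mol at ωB97X-D/def2-SVP and 31.5 kcal/mol at ωB97X-D/def2-TZVP.

B: And the reaction energy, level by level, starting from the level of the geometry?

A: The ring opening carries a reaction energy in electronic energy between the separate, relaxed molecules of the two sides at B3LYP-D3(BJ)/def2-SVP in the gas phase that comes to -12.1 kcal/mol. Next comes a reaction energy in electronic energy between the separate, relaxed molecules of the two sides at B3LYP/6-31G(d)//B3LYP-D3(BJ)/def2-SVP in the gas phase that comes to -11.8 kcal/mol. Then the step shows a reaction energy in electronic energy between the separate, relaxed molecules of the two sides at B3LYP-D3(BJ)/6-31G(d)//B3LYP-D3(BJ)/def2-SVP in the gas phase that comes to -10.9 kcal/mol.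

B: And the two remaining levels?

A: The calculation has a reaction energy in electronic energy between the separate, relaxed molecules of the two sides at ωB97X-D/def2-SVP//B3LYP-D3(BJ)/def2-SVP in the gas phase that comes to -5.9 kcal/mol. The remaining one brings a reaction energy in electronic energy between the separate, relaxed molecules of the two sides at ωB97X-D/def2-TZVP//B3LYP-D3(BJ)/def2-SVP in the gas phase that comes to -8.0 kcal/mol.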